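`COc1ccc([C:5]2=[CH:6][S:3][C@@H:4]2C)cc1>>COc1ccc(/[C:5]([CH:6]=[S:3])=[CH:4]\C)cc1`

`CC(=O)O[C:5]1=[CH:6][S:3][C@H:4]1C>>CC(=O)O/[C:5]([CH:6]=[S:3])=[CH:4]\C`

The pair shown is made of two reactions of a single class: each time, from left to right as drawn, a four-electron ring opening of a 2H-thiete.

The 4-methoxyphenyl member and the acetoxy member share the same reacting atoms: on the left-hand side of each stands a four-membered ring of S3, C4, C5 and C6, with a double bond between C5 and C6 and a methyl group on C4. On the right-hand side of each stands an open chain with sulfur at its end, bonded to C6 alone. The S3-C4 bond breaks. The S3-C6 bond rises to a double bond, the C5-C4 bond rises to a double bond, and the C6-C5 bond drops to a single bond. The one group changed from member to member is the group on C5. In the 4-methoxyphenyl member it is a 4-methoxyphenyl ring, joined to C5 through a ring carbon; in the acetoxy member it is an acetoxy group, joined to C5 through its ester oxygen. On both sides of each reaction this group stands on C5, an atom whose bonds change.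

Which member has the lower, that is the more negative, reaction energy is said only for differences above 1.0 kcal/mol; what is compared throughout is the reaction energy at B3LYP-D3(BJ)/def2-SVP in the gas phase; the structures of reactants and products were optimised once, at B3LYP-D3(BJ)/def2-SVP, and their harmonic frequencies come from that level too; for both members the reaction energy is taken between the reactant and the product, each at its lowest located minimum, right-hand side less left-hand side; in the free energies the temperature is 298.15 K and each molecule is an ideal gas at 1 atm. Taken in electronic energy, the reaction energy is -4.3 kcal/mol in the 4-methoxyphenyl member's case and -9.4 kcal/mol in the acetoxy member's; the two differ by 5.1 kcal/mol, with the acetoxy member the lower. The reaction energies in free energy are -5.4 kcal/mol (the 4-methoxyphenyl member) and -10.4 kcal/mol (the acetoxy member); the difference comes to 5.0 kcal/mol, and the lower value belongs to the acetoxy member. The difference, the acetoxy member's reaction energy less the 4-methoxyphenyl member's, is what a formal exchange would cost or give: the acetoxy member's reaction forwards together with the 4-methoxyphenyl member's backwards. From electronic energy to free energy, -1.1 kcal/mol is the shift of the 4-methoxyphenyl member's reaction energy and -1.0 kcal/mol that of the acetoxy member's; the difference was -5.1 kcal/mol and becomes -5.0 kcal/mol: a change of 0.1 kcal/mol. The count for this class covers 87 pairs built from 82 reactions: a reaction energy shifts by 0.7 kcal/mol in the median, a difference by 0.3 kcal/mol (sizes only); eight in ten differences change by 0.7 kcal/mol at most; 64 pairs can be ranked in electronic energy, and in free energy the ranking is unchanged in 63, reversed in none and lost, as too close, in 1; this pair is one of the pairs counted for the class. For a pair of the class that was not counted, the difference in electronic energy serves as the estimate in free energy, to within 0.7 kcal/mol eight times out of ten; in 63 of the 64 ranked pairs the lower member stays the same; for a single reaction energy the median shift is 0.7 kcal/mol: at least twice a difference's 0.3 kcal/mol; agreement between the two settings is counted; the accuracy of the harmonic treatment is a separate matter. For this pair the rule is off by 0.1 kcal/mol, a miss within the 0.7 kcal/mol that covers eight pairs in ten; and the acetoxy member keeps the lower reaction energy from electronic energy to free energy.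

How often such an estimate holds was counted on some computed cases of the class; for further cases it may hold less often.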